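Which bonds have to be made in `COC(=O)[c:2]1c(=O)o[cH:4][cH:6][cH:9]1.CO[C:7](C)=[CH2:8]>>COC(=O)[C@:2]12C(=O)O[C@H:4]([CH:6]=[CH:9]1)[C@@:7](C)(OC)[CH2:8]2`? C2-C8 and C4-C7, and no bond in the drawing has to break outright. As drawn, from left to right, this step is a Diels-Alder reaction of a 2-pyrone with an alkene.

What are you looking at on the left? The pyrone, `COC(=O)[c:2]1[cH:9][cH:6][cH:4]oc1=O`, is a six-membered ring of five carbons and one oxygen, and that oxygen stands between C4 and the lactone carbonyl carbon. You can write its diene as C2, C9, C6 and C4, with double bonds at C2-C9 and C6-C4. What is attached at the two ends of that diene? C2 carries the methyl ester group and is bonded to the lactone carbonyl carbon; C4 carries one hydrogen and the ring oxygen. The alkene, `[CH2:8]=[C:7](C)OC`, has its double bond at C8-C7: C7 carries a methoxy group and a methyl group, C8 two hydrogens.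

What happens to the double bonds? C2-C9 drops to a single bond, C6-C4 drops to a single bond, C8-C7 drops to a single bond, and C9-C6 rises to a double bond.

What is new in the product? A six-membered all-carbon ring of C2, C9, C6, C4, C7 and C8, which shares C2 and C4 with the lactone ring. C2 now has four carbon neighbours, C4 has C7 as a neighbour, C7 has four bonds to C4, C8, methoxy and methyl, and C8 is a methylene between C2 and C7.

Measured from the separated molecules, the two barriers share one level, B3LYP-D3(BJ)/def2-SVP in the gas phase, which also gave geometries and harmonic frequencies; in this class two molecules meet at the saddle point. No vibration is ever at rest; what all of them keep at absolute zero is the zero-point energy, and its change enters the barrier. A correction of +1.3 kcal/mol leads from this step's barrier of 20.3 kcal/mol in electronic energy to 21.6 kcal/mol with zero-point energy. Four in five of 180 counted steps of the class show a correction from +1.3 kcal/mol to +1.7 kcal/mol, median +1.5 kcal/mol; this step's correction lies at the lower end of that range. With only the electronic barrier of a further step in hand: add 1.5 kcal/mol, keep 0.2 kcal/mol as margin; at least four of five counted steps lay inside. Applied here the rule yields 21.8 kcal/mol, the calculation 21.6 kcal/mol; that leaves 0.2 kcal/mol, which is inside the margin.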